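For the step `[H]/[C-:7]=[N+:2](\N)C(C)=O.C[CH3:3]>>CC(=O)[N:2](N)[CH2:7][CH2:3]C`, state which bonds change, then give its barrier and where that barrier stands among the steps of its class.

Two bonds have to be made, C7-H3 and C7-C3, one has to be broken, C3-H3, and C7-N2 drops to a single bond. Its class: steps of two public data sets, computed anew, in which bonds between the same elements form, break and change their order in the same pattern.

The molecule `[H]/[C-:7]=[N+:2](\N)C(C)=O` has a formal charge on each of two neighbouring atoms: C7 carries the negative charge and N2 the positive one, and a double bond joins them. Beyond N2, C7 bears one hydrogen and nothing else. N2 bears two further groups, an amino group and an acetyl group, and the carbonyl carbon of the acetyl group is the atom bonded to N2. The other reactant, `C[CH3:3]`, is ethane. C3 is one of its two carbons, and it bears H3, two further hydrogens and the methyl group.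

The two carbons C7 and C3 start in different molecules, so the step joins two molecules into one. Both new bonds meet at C7: H3 leaves C3 and ends on C7, and C3 takes up its new bond to C7 in the same step. At the saddle point three of the four named atoms form a ring, and a bond that changes lies outside it.

The product `C[CH2:3][CH2:7][N:2](N)C(C)=O` holds a propyl group on N2, with C7-C3 as its new bond. C7 now bears two hydrogens, the former H3 among them, along with C3 and N2, and C3 bears C7, the methyl group and two hydrogens. N2 still bears the amino and acetyl groups, and neither C7 nor N2 carries a formal charge.

Gas phase, electronic energies, barriers from the separated molecules; the geometries come from B3LYP-D3(BJ)/def2-SVP. -4.3 kcal/mol: by so much this step's barrier moves from B3LYP/def2-SVP, 18.2 kcal/mol, to B3LYP-D3(BJ)/def2-SVP, 13.9 kcal/mol. The 48 steps of its class computed alike show -4.5 kcal/mol in the median for that change, eight of ten between -6.2 kcal/mol and -3.6 kcal/mol: this step lies inside that span. Add the class's median to a barrier at B3LYP/def2-SVP: in eight of ten or more of these steps the sum lay within 1.7 kcal/mol of the barrier at B3LYP-D3(BJ)/def2-SVP; on a next step of the class allow for as much. This step's own sum, 13.7 kcal/mol, misses its barrier at B3LYP-D3(BJ)/def2-SVP by 0.2 kcal/mol: within the allowance; without the median added the miss is 4.3 kcal/mol; this step is one of the 48 steps counted.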